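Bonds to account for in `C[Si:5](C)(C)[C:3](CC#N)=[O:9]>>C[Si:5](C)(C)[O:9][C:3]CC#N`: Si5-O9 forms and Si5-C3 breaks, moving the silicon from C3 onto O9, and C3-O9 drops to a single bond. The reactant is a neutral carbonyl compound whose carbon, C3, is double-bonded to the oxygen O9 and has silicon on one side and carbon on the other. Si5 carries three methyl groups and sits straight on the carbonyl carbon, a trimethylsilyl group. The carbon on the other side of C3 is a methylene, and it bears the cyano group, a cyanomethyl group as a whole. O9 has no neighbour besides C3 in the reactant. The product is a neutral carbene: C3 now bears just two bonds, one to O9 and one to the methylene carbon, while O9 bears Si5 as its new partner.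

We have computed 48 reactions of this reaction's class ourselves and counted them into a card (the numbers of one class's reactions, counted together); as drawn, each of them is a 1,2-shift of silicon from carbon to oxygen in an acylsilane; they all start from an acylsilane with three hydrogens or three methyl groups on silicon, or an acetylsilane with two hydrogens and a carbon group on silicon. All energies here are electronic, at ωB97M-V/def2-TZVP//B3LYP-D3(BJ)/def2-SVP in the gas phase, and a barrier is measured from the minimum at the reactant end of the path. Half of the card's barriers lie under 29.3 kcal/mol, half over it; the middle eight tenths reach from 27.7 kcal/mol to 30.5 kcal/mol. The card checks itself: one member is left out and estimated by the median of the rest, and so each in turn; the mean miss is 0.9 kcal/mol, and 85% of the members are met within two kcal/mol. Estimated from the other members alone, this reaction's barrier is 29.3 kcal/mol. This reaction's barrier from the calculation itself is 33.0 kcal/mol. Held against the range that eight in ten of the card's barriers fill, this barrier lies over its upper end. 3.7 kcal/mol too low: so the estimate came out, a miss larger than the card's mean error of 0.9 kcal/mol. At the saddle point, Si5-O9: between 1.81 Å and 1.89 Å in eight of ten of the card's reactions, 1.84 Å by the card's estimate, 1.91 Å in the calculation; Si5-C3: between 2.04 Å and 2.09 Å in eight of ten of the card's reactions, 2.06 Å by the card's estimate, 2.06 Å in the calculation.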